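`C[C@H:6]1[C:4](=O)[CH:5]=[C:8]1c1ccc(Cl)cc1`

The drawn four-membered ring holds four carbons with different neighbours. C6 bears a methyl group and a hydrogen and is bonded to C4 and C8. C4 is the carbonyl carbon, and its other ring neighbour is C5, which carries a hydrogen. C5 is doubly bonded to C8, and C8 bears the para-chlorophenyl group. The reaction is `C[C@H:6]1[C:4](=O)[CH:5]=[C:8]1c1ccc(Cl)cc1>>C/[CH:6]=[C:8](/c1ccc(Cl)cc1)[CH:5]=[C:4]=O`. The step drawn here, read from left to right, is an electrocyclic ring opening of a cyclobutenone to a vinylketene. Only C4-C6 breaks, and no new bond forms between atoms that were apart, so the ring opens and the product is an isomer of the reactant. C4-C5 rises to a double bond, and C4 then carries two double bonds, one to C5 and one to oxygen. C8-C6 rises to a double bond, and C5-C8 drops to a single bond. The methyl group stays on C6, and the aryl group stays on C8.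

The saddle point and the minima on both sides were optimised at B3LYP-D3(BJ)/def2-SVP in gas phase, and each other level is a single point on those structures. How high is the barrier to this opening at each level, and how far apart do the levels lie for this one saddle point? Read every energy as electronic energy at B3LYP-D3(BJ)/def2-SVP in the gas phase unless the sentence names something else, and every barrier as measured from the reactant at its lowest located minimum. For the opening of the ring, the calculation gives a barrier of 28.4 kcal/mol above the reactant at its lowest located minimum, in electronic energy at B3LYP-D3(BJ)/def2-SVP in the gas phase. The next single point yields a barrier of 28.9 kcal/mol above the reactant at its lowest located minimum, in electronic energy at B3LYP/def2-SVP//B3LYP-D3(BJ)/def2-SVP in the gas phase. The remaining single point yields a barrier of 31.6 kcal/mol above the reactant at its lowest located minimum, in electronic energy at M06-2X/6-31G(d)//B3LYP-D3(BJ)/def2-SVP in the gas phase.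

Now the energy of the open chain against the ring. The step comes with a reaction energy of 0.3 kcal/mol between the reactant and the product, each at its lowest located minimum, in electronic energy at B3LYP-D3(BJ)/def2-SVP in the gas phase. The next single point yields a reaction energy of 1.0 kcal/mol between the reactant and the product, each at its lowest located minimum, in electronic energy at B3LYP/def2-SVP//B3LYP-D3(BJ)/def2-SVP in the gas phase. The remaining single point yields a reaction energy of 2.2 kcal/mol between the reactant and the product, each at its lowest located minimum, in electronic energy at M06-2X/6-31G(d)//B3LYP-D3(BJ)/def2-SVP in the gas phase.

What separates the barriers of these levels, taken one level at a time? With B3LYP-D3(BJ)/def2-SVP as the reference, B3LYP/def2-SVP//B3LYP-D3(BJ)/def2-SVP moves the barrier, counted from the reactant at its lowest located minimum, by no more than 0.5 kcal/mol, which counts as about the same, in electronic energy in the gas phase. For the remaining single point, with B3LYP-D3(BJ)/def2-SVP as the reference, M06-2X/6-31G(d)//B3LYP-D3(BJ)/def2-SVP gives a barrier, counted from the reactant at its lowest located minimum, that is 3.2 kcal/mol higher, in electronic energy in the gas phase.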